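How high is the barrier when this ring starts to move? Off to the drawing first. `[CH2:1]1[CH2:3][C:5]([N:7]2C(/C(CCC2)=C/c2cc(c(-n3cnc(c3)C)cc2)OC)=O)([c:8]2ccccc2)[CH2:4][CH2:2][O:6]1` Both energies and geometries stem from OrbMol v2, a neural network potential. The moving part is the six-membered ring C4-C2-O6-C1-C3-C5, with its single oxygen, O6, sitting across from the quaternary carbon C5. Besides its two ring neighbours, C5 holds a phenyl ring through C8 and the nitrogen N7 of a six-membered lactam. Everything else hangs off that lactam: an alkene arm ending in a benzene ring, which carries a methoxy group and a methyl-bearing imidazole. The step is a tetrahydropyran ring leaving its chair. N7 on C5 is equatorial and C8 on C5 is axial in the starting chair.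

The forecaster began from the plain six-membered ring with one oxygen, reasoning that leaving the chair ought to cost about what it costs there, with O6 helping slightly, as it carries no hydrogens, and mistakenly adding that the shortness of its bonds to C1 and C2 eases the eclipsing on the way up, when shorter bonds in fact bring eclipsing groups closer. The quaternary centre C5 then changed the picture, since the phenyl through C8 sat axial over the axial hydrogens on C1 and C2 while the large lactam nitrogen N7 stayed equatorial. The lactam carbonyl and ring methylene also seemed to crowd the hydrogens on C3 and C4, leaving the chair already strained around C5. Twisting looked likely to carry the phenyl away from those hydrogens and repay part of the cost. That relief seemed limited, though, as the phenyl and lactam had to keep their mutual stacking and gauche arrangement. Torsions around C5 also had to pass through eclipsing of two large substituents with neighbouring C-H bonds, and the forecaster judged that the barrier would fall by less than the end point. The verdict was a twist-boat somewhat cheaper than in the parent ring and a barrier only just beneath the parent's.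

Now for the calculation. The potential mimics ωB97M-V/def2-TZVPD. The ring starts as a chair and ends as a twist-boat. The scale is gas-phase electronic energy, from the starting form. The climb out of the starting form takes an 8.0 kcal/mol barrier. The path was traced from a single initial conformer. On the barrier the forecaster offered 9.8 kcal/mol, which is 1.8 kcal/mol too high. The step ends 3.4 kcal/mol above its start. On the end minus the start the forecaster said 4.0 kcal/mol, which is 0.6 kcal/mol too high. The twist-boat holds a return barrier of 4.6 kcal/mol. For the ring's shape along the path, one line goes in my notes: the total pucker of the ring is 0.57 Å in the chair, 0.57 Å at the top of the barrier and 0.77 Å in the twist-boat. A note to self on reading the drawing: a chair with an axial group need not be the lower of the ring's two chairs. This is the first leg of a ring inversion; the way on to the other chair was not computed.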